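`O/[C:8](=[CH:6]/[OH:1])[CH:5](O)O`

Six atoms make the ring at the saddle point: H1, O1, C6, C8, C5, H5. I walk round it. I start from `O/[C:8](=[CH:6]/[OH:1])[CH:5](O)O`. O1 carries H1. O1 sits on C6. C6 is joined by a double bond to C8. C8 bears a hydroxyl group and is joined to C5. C5 carries two hydroxyl groups and H5.

What has to happen? The products are `O[C:8]([CH:6]=[O:1])=[C:5](O)O` and `[H][H]`. The two hydrogens leave as a pair. O1-H1 breaks. C5-H5 breaks. H1-H5 forms. That is two bonds broken and one bond made.

The carbon chain has to answer. C6-O1 rises to a double bond, and an aldehyde appears at C6. C8-C6 drops to a single bond. C5-C8 rises to a double bond. The carbon-carbon double bond has moved along the chain by one place. Every atom keeps its usual valence. I commit to that bookkeeping.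

Now the energy. I need a convention: barriers are counted from the minimum at the reactant end of the path; unless something else is named they are given in electronic energy, in the gas phase, at B3LYP-D3(BJ)/def2-SVP. The saddle point and both minima were optimised at B3LYP-D3(BJ)/def2-SVP. The other levels are single points on those structures.

My questions are these. How much does the barrier move when I change the level? Which way does it move? What is it at each level?

I take the shifts, one level after another. I keep the basis set and take away the dispersion term: in electronic energy in the gas phase, the change from B3LYP-D3(BJ)/def2-SVP to B3LYP/def2-SVP//B3LYP-D3(BJ)/def2-SVP raises the barrier, counted from the minimum at the reactant end of the path, by 1.5 kcal/mol. Next I go to another level with another basis set: in electronic energy in the gas phase, the change from B3LYP-D3(BJ)/def2-SVP to M06-2X/def2-TZVP//B3LYP-D3(BJ)/def2-SVP raises the barrier, counted from the minimum at the reactant end of the path, by 9.3 kcal/mol. Then the third change: in electronic energy in the gas phase, the change from B3LYP-D3(BJ)/def2-SVP to ωB97M-V/def2-TZVP//B3LYP-D3(BJ)/def2-SVP raises the barrier, counted from the minimum at the reactant end of the path, by 7.1 kcal/mol.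

Now the barriers themselves, in the same order. For this loss of the hydrogen molecule, keeping the structures of the saddle point and of the minima on both sides as B3LYP-D3(BJ)/def2-SVP gave them, the barrier in electronic energy above the minimum at the reactant end of the path in the gas phase is 50.8 kcal/mol at B3LYP-D3(BJ)/def2-SVP, 52.3 kcal/mol at B3LYP/def2-SVP, 60.1 kcal/mol at M06-2X/def2-TZVP and 57.9 kcal/mol at ωB97M-V/def2-TZVP.

One question is left. Where does the product side lie relative to the reactant minimum? At the geometry's own level the computed value is a reaction energy of 15.8 kcal/mol in electronic energy between the minima at the two ends of the path at B3LYP-D3(BJ)/def2-SVP in the gas phase. The next level yields a reaction energy of 15.2 kcal/mol in electronic energy between the minima at the two ends of the path at B3LYP/def2-SVP//B3LYP-D3(BJ)/def2-SVP in the gas phase. After that I find a reaction energy of 20.8 kcal/mol in electronic energy between the minima at the two ends of the path at M06-2X/def2-TZVP//B3LYP-D3(BJ)/def2-SVP in the gas phase. The list closes with a reaction energy of 19.4 kcal/mol in electronic energy between the minima at the two ends of the path at ωB97M-V/def2-TZVP//B3LYP-D3(BJ)/def2-SVP in the gas phase.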